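Seeing `C[N+:5](C)([CH2:3][CH3:9])[CH-:6][c:4]1ccccn1>>[CH2:9]=[CH2:3].C[N:5](C)[CH2:6][c:4]1ccccn1`, the forecaster thought of the ylide carbon C6 as an internal base for H9. As drawn, from left to right, this step is an alpha',beta elimination of a free ammonium ylide over five centres, the ylide carbon taking the beta hydrogen, giving an alkene and a tertiary amine.

Reading the drawing for my own later use: N5 bears the positive charge and four carbons, namely two methyl groups, the ethyl group through C3, and C6. C6 bears the negative charge and is joined to C4 of the pyridine ring. C9 is the methyl end of the ethyl group, and H9 is bonded to it. Three bonds change as drawn: H9-C6 forms, while H9-C9 and C3-N5 break. So C3 and C9 leave as the alkene, and N5 ends up neutral in the tertiary amine.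

Back to the forecast. The forecaster reasoned that the pyridine ring would make C6 much less basic than the carbon of a simple ylide. It thought that this would make pulling H9 off an unactivated carbon more costly and would push the barrier up. The forecaster also expected the alkene fragment to be a good leaving group, mistakenly, since the leaving group here is the tertiary amine. It argued that relief of charge separation should help drive the step. The forecaster concluded that the barrier would come from a balance of these effects. For the geometry, the forecaster reasoned that C6 would need substantial bonding to H9 before the alkene could develop. It expected a well-developed H9-C6 contact at the saddle point, and it expected C3-N5 to be stretched from its normal length. The forecaster thought that both coordinates would be about equally advanced. It concluded that an exothermic step of this kind should have a central transition state.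

Now the calculation. It locates the saddle point with a single imaginary frequency of 637i cm-1, and the path runs in one stage. What moves in that mode? H9-C6 makes up 61% of the stretching of the three forming and breaking bonds in the imaginary mode; H9-C9 makes up 37% of the stretching of the three forming and breaking bonds in the imaginary mode; C3-N5 makes up 2% of the stretching of the three forming and breaking bonds in the imaginary mode.

Take the carbon-nitrogen bond: the path starts with C3-N5 measuring 1.54 Å at the reactant end of the path, and the saddle point has C3-N5 measuring 2.27 Å at the transition state. The forecast of 2.05 Å for C3-N5 was 0.22 Å too short.

On the hydrogen side, the optimised reactant has H9-C9 measuring 1.10 Å at the reactant end of the path, and the saddle point has H9-C9 measuring 1.27 Å at the transition state. The new bond to C6 stands as H9-C6 measuring 1.57 Å and ends as H9-C6 measuring 1.10 Å at the product end of the path. The blind forecast of 1.35 Å for H9-C6 at the transition state was 0.22 Å too short.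

A note on conventions before going on: the charges are IAO charges and the bond orders are of Wiberg's kind, in the IAO basis, at B3LYP-D3(BJ)/def2-SVP. The saddle point carries C3-N5 with a bond order of 0.30 at the transition state, H9-C9 with a bond order of 0.59 and H9-C6 with a bond order of 0.32. Beside them stand C9-C3 with a bond order of 1.37 and C6-C4 with a bond order of 1.14. Measured against the whole change of each bond, C3-N5 stands at 68% of its change in bond order, while H9-C9 stands at 38% of its change in bond order. For the bond to C6, H9-C6 stands at 33% of its change in bond order. So C3-N5 is ahead of H9-C6, against the forecaster's guess that the two would be about equally advanced. On average the three forming and breaking bonds stand at 46% of their change in bond order. The blind forecast that the transition state would be central holds: the saddle point is central.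

As for the sequence, C3-N5 is further along than H9-C9 at the transition state, and at the transition state, H9-C6 is less advanced than C3-N5. Between the two bonds to hydrogen, at the transition state, H9-C9 and H9-C6 are about equally far along.

Now the charges on three atoms. The path begins with C6 with a charge of -0.37 e at the reactant end of the path, and the saddle point has C6 with a charge of -0.19 e at the transition state. Over on the nitrogen, the same two points give N5 with a charge of 0.10 e at the reactant end of the path and N5 with a charge of -0.07 e at the transition state. For the carbon losing the nitrogen, the pair is C3 with a charge of -0.14 e at the reactant end of the path and C3 with a charge of -0.26 e at the transition state.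

That leaves the energies. Energies are given in electronic energy at ωB97M-V/def2-TZVP//B3LYP-D3(BJ)/def2-SVP in the gas phase, unless something else is named, and a barrier is counted from the minimum at the reactant end of the path. From end to end, the calculation gives a -18.7 kcal/mol reaction energy in electronic energy between the minima at the two ends of the path at ωB97M-V/def2-TZVP//B3LYP-D3(BJ)/def2-SVP in the gas phase. For the climb itself, the barrier in electronic energy above the minimum at the reactant end of the path in the gas phase, always with the saddle point and the minima on both sides as optimised at B3LYP-D3(BJ)/def2-SVP, comes to 17.4 kcal/mol at B3LYP-D3(BJ)/def2-SVP, 17.9 kcal/mol at B3LYP-D3(BJ)/6-31G(d), 25.9 kcal/mol at M06-2X/def2-TZVP, 19.9 kcal/mol at PBE0-D3(BJ)/def2-SVP and 25.9 kcal/mol at ωB97M-V/def2-TZVP. The blind forecast of 25.0 kcal/mol for the barrier in electronic energy above the minimum at the reactant end of the path at ωB97M-V/def2-TZVP//B3LYP-D3(BJ)/def2-SVP in the gas phase was 0.9 kcal/mol too low, which counts as a hit.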